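Read the groups off the drawing: `C[C:8]1(O)OC(O)[C:3]1(C)[OH:4]>>C[CH:8](O)OC(O)[C:3](C)=[O:4]`. A carbon-hydrogen bond forms, a carbon-carbon bond breaks, a hydrogen-oxygen bond breaks and a carbon-oxygen single bond becomes a double bond: this pattern the step shares with the other members of its class, steps that start from one molecule, all from two public data sets, all recomputed at one level. For the class it counts which bonds change and which of them share an atom, nothing else in the molecule; no member has more than 10 non-hydrogen atoms.

The reactant is an oxetane with three hydroxyl groups. Its four ring members are C8, C3, the ring oxygen on C8, and a carbon that bears one hydroxyl group and one hydrogen and is bonded to C3. C8 carries a methyl group and a hydroxyl group. C3 carries a methyl group and the hydroxyl group made up of O4 and H4, which places that hydroxyl hydrogen on the ring neighbour of C8. The ring bond C8-C3 breaks, and the oxetane opens. O4-H4 breaks and C8-H4 forms, which moves H4 from oxygen to carbon. C3-O4 rises to a double bond. At the saddle point, C3, O4, H4 and C8 form a ring of four atoms. The product is an open chain with a ketone at C3, where O4 is the carbonyl oxygen and the neighbours of C3 are the methyl group and the carbon that bears the hydroxyl group. C8 now bears the former H4, a methyl group, a hydroxyl group and the oxygen that links it to the chain.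

The two barriers are taken from the minimum at the reactant end of the path; one level serves throughout, B3LYP-D3(BJ)/def2-SVP in the gas phase, for geometries and harmonic frequencies too; in this class one molecule passes through the saddle point. Zero-point energy is what a molecule's vibrations keep at absolute zero; a barrier takes in its change from starting point to saddle point. A correction of -3.5 kcal/mol leads from this step's barrier of 73.0 kcal/mol in electronic energy to 69.5 kcal/mol with zero-point energy. 191 of this class's steps give a median correction of -4.9 kcal/mol; their middle four fifths span -5.7 kcal/mol to -3.9 kcal/mol; the step told here lies over that range. With 4.9 kcal/mol taken off, the electronic barrier met the barrier with zero-point energy within 1.0 kcal/mol in at least four of five counted steps; the same serves for a further step of the class. What the median correction gives here, 68.1 kcal/mol, misses the computed 69.5 kcal/mol by 1.4 kcal/mol: outside the margin.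

How often such an estimate holds was counted on some computed cases of the class; for further cases it may hold less often.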